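`O=c1o[cH:2][c:6](-c2ccccc2)[cH:1][cH:3]1.FC(F)(F)[C:9]#[CH:7]>>O=C1O[C@@H:2]2[C:6](c3ccccc3)=[CH:1][C@H:3]1[C:9](C(F)(F)F)=[CH:7]2`

`O=c1o[cH:2][c:6](-c2ccccc2)[cH:1][cH:3]1.CS[C:9]#[CH:7]>>CS[C:9]1=[CH:7][C@@H:2]2OC(=O)[C@H:3]1[CH:1]=[C:6]2c1ccccc1`

The two reactions drawn here belong to one class: read from left to right, each is a Diels-Alder reaction of a 2-pyrone with an alkyne.

The trifluoromethyl member and the methylthio member share one diene, the pyrone `O=c1[cH:3][cH:1][c:6](-c2ccccc2)[cH:2]o1`, a six-membered ring that contains a ring oxygen bonded to a carbonyl carbon, which makes it a cyclic ester. In this pyrone, C2 is bonded to the ring oxygen and C3 to the carbonyl carbon, C6 carries a phenyl group, and C1 lies between C6 and C3. The partner in each member is a terminal alkyne, `[CH:7]#[C:9]C(F)(F)F` in the trifluoromethyl member and `[CH:7]#[C:9]SC` in the methylthio member; C7 carries hydrogen and C9 carries the substituent. In both members two bonds form, C3-C9 and C2-C7, and no bond breaks. Within the pyrone, C6-C2 drops to a single bond, C3-C1 drops to a single bond, and C1-C6 rises to a double bond. C9-C7, a triple bond in the alkyne, is a double bond in each product. The one group that is changed is the substituent on C9: a trifluoromethyl group in the trifluoromethyl member, and a methylthio group, attached through sulfur, in the methylthio member. C9 is an atom that gains a bond, so the group sits directly on a reacting atom. The products, `O=C1O[C@H:2]2[CH:7]=[C:9](C(F)(F)F)[C@@H:3]1[CH:1]=[C:6]2c1ccccc1` and `CS[C:9]1=[CH:7][C@@H:2]2OC(=O)[C@H:3]1[CH:1]=[C:6]2c1ccccc1`, are bridged bicyclic lactones: the bridgeheads C2 and C3 are joined by three two-atom bridges, namely the ester unit, C1-C6 and C9-C7.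

Which barrier is the lower is said only for gaps over 1.0 kcal/mol; the barriers are told in electronic energy, all of them at B3LYP-D3(BJ)/def2-SVP; a barrier means, for both members, the height above the separated molecules; no structure is optimised anew in the solvent model: the geometries are the gas-phase ones. In the gas phase, the trifluoromethyl member has a barrier of 14.9 kcal/mol and the methylthio member one of 13.4 kcal/mol: the two lie 1.5 kcal/mol apart, and the methylthio member has the lower barrier. The trifluoromethyl member comes to a barrier of 14.7 kcal/mol in a conductor-like polarizable continuum model of acetonitrile, the methylthio member to one of 13.6 kcal/mol; the methylthio member's is the lower by 1.1 kcal/mol. The change from the gas phase to the conductor-like model of acetonitrile moves the trifluoromethyl member's barrier by -0.2 kcal/mol and the methylthio member's by +0.2 kcal/mol; taken as the methylthio member's barrier less the trifluoromethyl member's, the gap is -1.5 kcal/mol in the gas phase and -1.1 kcal/mol in the conductor-like model of acetonitrile, a move of 0.4 kcal/mol. With 533 pairs of 315 reactions of this class counted, a barrier's move has a median size of 1.2 kcal/mol, a gap's move one of 0.5 kcal/mol, and eight of ten gaps move by no more than 0.9 kcal/mol; 344 of the pairs have a gap that is called in the gas phase: in the conductor-like model of acetonitrile the order is kept in 308 of these, turned round in none and too close to call in 36; this pair is one of those counted. Should a further pair of this class come up, carry the gap over from the gas phase to the conductor-like model of acetonitrile unchanged and allow 0.9 kcal/mol, which covers eight cases of ten; a barrier by itself moves by 1.2 kcal/mol in the median, at least twice as far as a gap (0.5 kcal/mol); the 0.9 kcal/mol comes from the spread of the gaps' moves and holds nothing of the error of the continuum model. With 0.4 kcal/mol, the move of this pair's gap lies within the 0.9 kcal/mol that eight of ten keep; the methylthio member has the lower barrier in the gas phase and in the conductor-like model of acetonitrile alike: the order holds.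

How often such an estimate holds was counted on some computed cases of the class; for further cases it may hold less often.

With the geometries unchanged, a better level, ωB97M-V/def2-TZVP, gives gas-phase barriers of 19.4 kcal/mol for the trifluoromethyl member and 22.3 kcal/mol for the methylthio member. By those values the trifluoromethyl member has the lower barrier, the reverse of the order found above. In acetonitrile, by the same solvent shifts as above, they become 19.2 kcal/mol for the trifluoromethyl member and 22.5 kcal/mol for the methylthio member, so there the trifluoromethyl member has the lower barrier, the reverse of the order found above.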